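Two bonds have to be made in `C[Si](C)(C)[N:7]=[N+:1]=[N-:6].Cl[C:3]#[CH:8]>>C[Si](C)(C)[n:7]1[n:1][n:6][c:3](Cl)[cH:8]1`: N7-C8 forms, N6-C3 forms, and no bond has to break. As drawn, from left to right, this step is a 1,3-dipolar cycloaddition of an azide to an alkyne.

The azide `C[Si](C)(C)[N:7]=[N+:1]=[N-:6]` holds a chain of three nitrogen atoms, N7, N1 and N6. As drawn, N7 is joined to N1 by a double bond, and N1 is joined to N6 by another double bond. N1 carries the formal positive charge, and N6, the terminal atom of the chain, carries the formal negative charge. N7, at the other end of the chain, bears a silicon atom with three methyl groups. The alkyne `[CH:8]#[C:3]Cl` has two carbon atoms, C3 and C8, linked by the triple bond C8-C3. C3 bears chlorine and C8 bears hydrogen. Each partner thus has two distinct reacting ends, and the drawing fixes how they pair: the silicon-bearing N7 is joined to the hydrogen-bearing C8, and the terminal N6 is joined to the chlorine-bearing C3. N1 takes part in neither new bond and stands between N7 and N6 throughout. At the saddle point the reacting atoms form a ring of five atoms.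

The product `C[Si](C)(C)[n:7]1[cH:8][c:3](Cl)[n:6][n:1]1` has a new five-membered ring of three nitrogen atoms and two carbon atoms, and N7-N1, N1-N6 and C8-C3 remain as bonds of that ring. In it N7 bears the silicon atom, C3 the chlorine and C8 the hydrogen, and no formal charge is drawn on any atom.

Barriers from the separated molecules, in electronic energy, in the gas phase, on geometries optimised at B3LYP-D3(BJ)/def2-SVP. From M06-2X/def2-TZVP to ωB97M-V/def2-TZVP this step's barrier goes from 25.7 kcal/mol to 23.0 kcal/mol: by -2.7 kcal/mol. That move has a median of -2.7 kcal/mol in its class (131 steps computed alike) and runs from -3.2 kcal/mol to -2.3 kcal/mol in eight of ten: this step lies inside that span. In eight of ten or more of these steps the class's median, added to the barrier at M06-2X/def2-TZVP, gave the barrier at ωB97M-V/def2-TZVP to within 0.5 kcal/mol: on a next step of the class computed alike allow for that much. On this step itself 25.7 kcal/mol with the median added gives 23.0 kcal/mol, 0.0 kcal/mol from the 23.0 kcal/mol at ωB97M-V/def2-TZVP: within that allowance; without the median added the miss is 2.7 kcal/mol; this step is itself among the 131 steps counted.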